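What bonds change in the step `[CH:5]#[N+:6][CH2-:4].CC(=O)O[CH:1]=[C:8](C)C>>CC(=O)O[C@@H:1]1[CH2:4][N:6]=[CH:5][C:8]1(C)C`, how high is its barrier, and where does the step stand within its class? The step drawn here, read from left to right, is a 1,3-dipolar cycloaddition of a nitrile ylide to an alkene.

C5-C8 and C4-C1 have to be made, and these are the two bonds that form. C8-C1, the double bond of the alkene, drops to a single bond. No bond breaks as drawn.

The ylide `[CH:5]#[N+:6][CH2-:4]` is a chain of three heavy atoms. C5 is a carbon with one hydrogen, joined by a triple bond to N6. N6 carries the formal positive charge and has a single bond to C4. C4 is a methylene carbon and carries the formal negative charge. The two ends of this chain, C4 and C5, are the atoms that take up the new bonds, and N6 stands between them.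

The alkene `CC(=O)O[CH:1]=[C:8](C)C` has two different carbons at its double bond. C1 carries one hydrogen and the oxygen of an acetate ester group. C8 carries two methyl groups and has no hydrogen. The drawing pairs C4 with the oxygen-bearing C1, and C5 with the dimethyl-bearing C8.

The product `CC(=O)O[C@@H:1]1[CH2:4][N:6]=[CH:5][C:8]1(C)C` is neutral in its formal charges, and what is new in it is a five-membered ring of four carbons and one nitrogen. N6 now has a double bond to C5. C8 is a quaternary ring carbon, and C1 is a stereocentre, drawn with one configuration, that keeps its hydrogen and its acetate oxygen.

Barriers from the separated molecules, in electronic energy, in the gas phase, on geometries optimised at B3LYP-D3(BJ)/def2-SVP. This step's barrier is 11.0 kcal/mol at M06-2X/def2-TZVP and 10.6 kcal/mol at ωB97M-V/def2-TZVP: it moves by -0.4 kcal/mol. That move has a median of -0.2 kcal/mol in its class (102 steps computed alike) and runs from -0.5 kcal/mol to +0.1 kcal/mol in eight of ten: this step lies inside that span. The class's median move, -0.2 kcal/mol, is small: what counts on a next step of this class computed alike is the allowance: the barrier at M06-2X/def2-TZVP with the median added came within 0.3 kcal/mol of the barrier at ωB97M-V/def2-TZVP in eight of ten or more of these steps. Tried on this step: 10.8 kcal/mol expected, 10.6 kcal/mol found at ωB97M-V/def2-TZVP: off by 0.2 kcal/mol, inside the allowance.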